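What has to happen to the bonds in this step, and how far does its barrier depend on the kind of calculation?

In `O=[CH:3][N:2](O)[CH:6]=[CH2:9]>>O=[CH:3][CH2:9]/[CH:6]=[N:2]/O`, the bond to be made is C3-C9 and the bond to be broken is N2-C3. What is called its class here: steps of two public data sets, computed anew, whose bonds form, break and change in order between the same elements and in the same pattern as this one's.

Start with the reactant, `[CH2:9]=[CH:6][N:2](O)[CH:3]=O`. It is a neutral open chain with no ring and no formal charges, and its centre is one nitrogen, N2, which carries three groups: a hydroxyl group, a formyl group through C3, and a vinyl group through C6. C3 bears one hydrogen and a doubly bonded oxygen. C6 bears one hydrogen and is double-bonded to C9, the terminal methylene carbon of the vinyl group.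

C9 is two bonds away from N2, through C6, so the formyl carbon C3 has to pass from N2 to the terminal carbon of the vinyl group. N2-C3 breaks and C3-C9 forms in the same step, and at the saddle point the reacting atoms N2, C3, C9 and C6 form a ring of four atoms. Along the remaining edges of that ring, N2-C6 rises to a double bond and C6-C9 drops to a single bond. The carbon-oxygen double bond at C3 and the nitrogen-oxygen single bond at N2 stand unchanged in both drawings.

The product, `O=[CH:3][CH2:9]/[CH:6]=[N:2]/O`, is an oxime that carries an aldehyde group: C9 is now a methylene carbon joined to C3, and the hydroxyl group on N2 is drawn across the new double bond from C9.

Counted from the minimum at the reactant end of the path: electronic energies, gas phase, geometries from B3LYP-D3(BJ)/def2-SVP throughout. This step's barrier reads 60.3 kcal/mol at M06-2X/def2-TZVP and 58.6 kcal/mol at ωB97M-V/def2-TZVP, a move by -1.7 kcal/mol. Of its class 196 steps are computed alike: for them that move has a median of -1.6 kcal/mol, and eight of ten lie between -2.2 kcal/mol and 0.0 kcal/mol: this step lies inside that span. The barrier at M06-2X/def2-TZVP with the class's median added came within 1.6 kcal/mol of the barrier at ωB97M-V/def2-TZVP in eight of ten or more of these steps: allow for as much on a next step of the class. For this step the sum is 58.7 kcal/mol and the barrier at ωB97M-V/def2-TZVP 58.6 kcal/mol: 0.1 kcal/mol apart, within the allowance; with nothing added the two barriers lie 1.7 kcal/mol apart; this step is itself among the 196 steps counted.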